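`C1CCC([SiH2:1][CH2:9][C:6]#[N:4])C1`

Start with what you can read off the drawing. Si1 carries two hydrogens and a cyclopentyl ring, and its fourth bond goes to C9. C9 is a methylene carbon that also bears the cyano group, with C6 triple-bonded to N4. Here is the step: `C1CCC([SiH2:1][CH2:9][C:6]#[N:4])C1>>C1CCC([SiH2:1][N:4]=[C:6]=[CH2:9])C1`. The step drawn here, read from left to right, is a 1,3 shift of silicon from carbon to nitrogen in alpha-silyl nitriles. Follow the labels across the arrow and you see that Si1-N4 forms and Si1-C9 breaks. On the right, C9 is a methylene end doubly bonded to C6, and C6 is doubly bonded to N4.

What might you expect from these structures alone? The forecaster reasoned that silicon would tolerate an expanded coordination sphere and would attract nitrogen strongly. It reasoned that the nitrogen lone pair could start bonding to Si1 while Si1-C9 stayed largely intact. The forecaster concluded that Si1-N4 would change before Si1-C9. The forecaster argued that a free carbanion at C9 or a free silyl cation would cost too much, so it expected a single stage with a single transition state. The barrier was thought to come from forcing Si1, C9, C6 and N4 into one tight ring around a bending cyano unit. The forecaster judged that the strong silicon-nitrogen bond would offset that cost. The forecaster thought that the change at the cyano group would release little energy, so it expected the transition state near the middle of the path.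

Now to the calculation, and first to its terms: unless something else is named, an energy here is an electronic energy at B3LYP-D3(BJ)/def2-SVP in the gas phase and a barrier is counted from the minimum at the reactant end of the path. The bond orders are of Wiberg's kind, in the IAO basis.

Where does the transition state lie? The transition state lies at 41% of the stretch of the path in which the bonds change. Look there at the two bonds on Si1: 41% into the stretch of the path in which the bonds change, the electronic energy at B3LYP-D3(BJ)/def2-SVP in the gas phase stands at 54.3 kcal/mol above the minimum at the reactant end of the path; Si1-N4 is 2.26 Å long (bond order 0.23), Si1-C9 is 2.39 Å long (0.25).

How high is that barrier? The calculation gives a 51.2 kcal/mol barrier at ωB97M-V/def2-TZVP//B3LYP-D3(BJ)/def2-SVP in the gas phase, in electronic energy, above the minimum at the reactant end of the path. Beside it stands a 54.3 kcal/mol barrier at B3LYP-D3(BJ)/def2-SVP in the gas phase, in electronic energy, above the minimum at the reactant end of the path. The blind forecast of 38.0 kcal/mol for the barrier in electronic energy above the minimum at the reactant end of the path at B3LYP-D3(BJ)/def2-SVP in the gas phase proved 16.3 kcal/mol too low.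

How far have the bonds travelled at this point? The blind forecast that the transition state would be central holds: at the transition state the two forming and breaking bonds stand, on average, at 49% of their change in bond order; under 40% counts as early and over 60% as late, so it is central; the per cent of the stretch measures something else, the place on the way.

Do the two bonds change together or one after the other? The blind forecast that Si1-N4 would change before Si1-C9 along the path has the numbers leaning against it: the bond orders at the transition state show Si1-C9 far from intact and put it ahead of Si1-N4, though not by enough on every measure for a firm call.

And how many stages do you count along the way? The forecast that the path would run in one stage holds: the path runs in one stage.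

Now look at Si1-N4 and Si1-C9 once more: 99% into the stretch of the path in which the bonds change, the electronic energy at B3LYP-D3(BJ)/def2-SVP in the gas phase stands at 15.4 kcal/mol above the minimum at the reactant end of the path; Si1-N4 is 1.80 Å long (bond order 0.75), Si1-C9 is 3.38 Å long (0.03). The path goes on beyond the point at 99% of that stretch: the energy there is still 8.0 kcal/mol above the minimum at the product end of the path. The step as a whole comes with a 7.4 kcal/mol reaction energy at B3LYP-D3(BJ)/def2-SVP in the gas phase, in electronic energy, between the minima at the two ends of the path.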